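Start with what sits where in `Br[C:8]([CH:5]=[CH2:7])=[CH2:9].FC(F)C[CH:2]=[O:4]>>FC(F)C[C@@H:2]1[CH2:7][CH:5]=[C:8](Br)[CH2:9][O:4]1`. Bromine sits on C8, an inner carbon of the chain, and C8 also carries the methylene end C9. The other inner carbon, C5, carries the methylene end C7. The aldehyde carbon C2 holds one hydrogen and a short side chain: a methylene, then a carbon with two fluorines. O4 is the carbonyl oxygen on C2.

C7-C2 forms and C9-O4 forms. C5-C8 rises to a double bond. C7-C5, C8-C9 and C2-O4 each drop to a single bond. The product holds a six-membered ring.

As drawn, from left to right, this step is a hetero-Diels-Alder reaction of a diene with a heterodienophile.

The forecaster reasoned that the bromine on C8 would leave the diene a partner of no great nucleophilic strength. It reasoned that the difluoromethyl group would make the carbonyl somewhat more electrophilic. The forecaster judged that a carbon-oxygen double bond would be a poorer partner than an activated alkene, so it expected a barrier above that of an all-carbon case. The forecaster reasoned that swapping two pi bonds for two sigma bonds would release energy. It expected less release than from an all-carbon case, since a strong carbonyl pi bond would be given up.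

The calculation follows the exo path. To put a height on this step, unless something else is named, an energy here is an electronic energy at ωB97M-V/def2-TZVP on geometries from B3LYP-D3(BJ)/def2-SVP in the gas phase and a barrier is counted from the separated molecules. The calculation finds a barrier of 28.7 kcal/mol at ωB97M-V/def2-TZVP//B3LYP-D3(BJ)/def2-SVP in the gas phase, in electronic energy, above the separated molecules. The blind forecast of 25.0 kcal/mol for the barrier in electronic energy above the separated molecules at ωB97M-V/def2-TZVP//B3LYP-D3(BJ)/def2-SVP in the gas phase turned out 3.7 kcal/mol too low.

The two partners can also sit together as a complex, and that offers a second starting point. The step then shows a barrier of 29.5 kcal/mol at ωB97M-V/def2-TZVP//B3LYP-D3(BJ)/def2-SVP in the gas phase, in electronic energy, above the complex of the two partners. Counted from the complex of the two partners the barrier in electronic energy at B3LYP-D3(BJ)/def2-SVP in the gas phase is 2.8 kcal/mol higher than counted from the separated molecules. The depth of the complex is no sharp number here: in a double-zeta basis close partners borrow each other's basis functions, and that lowers both the complex and the transition state by a few kcal/mol against the separated molecules.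

Now keep the geometries and change the method. On the geometries optimised at B3LYP-D3(BJ)/def2-SVP, the saddle point's and those of the minima on both sides, the barrier in electronic energy above the separated molecules in the gas phase comes to 22.1 kcal/mol at B3LYP-D3(BJ)/def2-SVP, 26.3 kcal/mol at B3LYP-D3(BJ)/def2-TZVP, 23.8 kcal/mol at M06-2X/6-31G(d), 23.8 kcal/mol at PBE0-D3(BJ)/def2-TZVP and 28.7 kcal/mol at ωB97M-V/def2-TZVP. Each can be held against the level of the geometries. With the same functional, set against B3LYP-D3(BJ)/def2-SVP, B3LYP-D3(BJ)/def2-TZVP//B3LYP-D3(BJ)/def2-SVP raises the barrier, counted from the separated molecules, by 4.2 kcal/mol; both barriers are in electronic energy in the gas phase. With a different functional, set against B3LYP-D3(BJ)/def2-SVP, M06-2X/6-31G(d)//B3LYP-D3(BJ)/def2-SVP raises the barrier, counted from the separated molecules, by 1.7 kcal/mol; both barriers are in electronic energy in the gas phase. With a third functional, set against B3LYP-D3(BJ)/def2-SVP, PBE0-D3(BJ)/def2-TZVP//B3LYP-D3(BJ)/def2-SVP raises the barrier, counted from the separated molecules, by 1.7 kcal/mol; both barriers are in electronic energy in the gas phase.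

Last comes the medium. At B3LYP-D3(BJ)/def2-SVP, in electronic energy, a conductor-like polarizable continuum model of acetonitrile in place of the gas phase raises the barrier, counted from the separated molecules, by 1.3 kcal/mol, and at B3LYP-D3(BJ)/def2-SVP, in electronic energy, the SMD (solvation model based on density) continuum model of acetonitrile in place of the gas phase moves the barrier, counted from the separated molecules, by 0.6 kcal/mol: the two values count as about the same. The second solvent also comes with two models. At B3LYP-D3(BJ)/def2-SVP, in electronic energy, a conductor-like polarizable continuum model of toluene in place of the gas phase moves the barrier, counted from the separated molecules, by 0.7 kcal/mol: the two values count as about the same, and at B3LYP-D3(BJ)/def2-SVP, in electronic energy, the SMD (solvation model based on density) continuum model of toluene in place of the gas phase moves the barrier, counted from the separated molecules, by 0.3 kcal/mol: the two values count as about the same.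

That leaves where the step leads. The path shows a -28.7 kcal/mol reaction energy at ωB97M-V/def2-TZVP//B3LYP-D3(BJ)/def2-SVP in the gas phase, in electronic energy, between the minima at the two ends of the path. The level of the geometries shows a -27.1 kcal/mol reaction energy at B3LYP-D3(BJ)/def2-SVP in the gas phase, in electronic energy, between the minima at the two ends of the path. The calculation also has a -31.2 kcal/mol reaction energy at ωB97M-V/def2-TZVP//B3LYP-D3(BJ)/def2-SVP in the gas phase, in electronic energy, between the separate, relaxed molecules of the two sides. As for the energy of the whole change, the blind forecast of -15.0 kcal/mol for the reaction energy in electronic energy between the separate, relaxed molecules of the two sides at ωB97M-V/def2-TZVP//B3LYP-D3(BJ)/def2-SVP in the gas phase turned out 16.2 kcal/mol too high.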